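Which number is the barrier of this step, when one saddle point carries several?

Start from the bonds: in `CC(C)[S@@:6]([CH2:8][CH:3]=[CH2:7])=[N:9]C(=O)CC#N>>CC(C)[S:6][N:9](C(=O)CC#N)[CH2:7][CH:3]=[CH2:8]`, C7-N9 forms and C8-S6 breaks. As drawn, from left to right, this step is a [2,3] rearrangement of an allyl sulfilimine to an N-allyl sulfenamide. The allyl unit lets go of S6 at C8 and binds N9 through C7, its other end. Along the same chain, C3-C8 rises to a double bond and C7-C3 drops to a single bond; S6-N9 also drops to a single bond. The isopropyl group stays on S6, and the cyanoacetyl group stays on N9.

The questions are plain. How high is the climb to the saddle point? How does the figure move from one kind of energy to the next? What happens on the same geometries at other levels? And where does the step end?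

One convention has to stand before any number: what follows is electronic energy at ωB97M-V/def2-TZVP on geometries from B3LYP-D3(BJ)/def2-SVP in the gas phase, with each barrier counted from the reactant at its lowest located minimum, wherever nothing else is named. The starting figure for this step is a barrier of 26.3 kcal/mol at ωB97M-V/def2-TZVP//B3LYP-D3(BJ)/def2-SVP in the gas phase, in electronic energy, above the reactant at its lowest located minimum.

Now go through the kinds of energy, one at a time. Zero-point energy comes in next, and the step then has a barrier of 25.8 kcal/mol at ωB97M-V/def2-TZVP//B3LYP-D3(BJ)/def2-SVP in the gas phase, in electronic energy with zero-point energy, above the reactant at its lowest located minimum. For enthalpy the step has a barrier of 25.3 kcal/mol at ωB97M-V/def2-TZVP//B3LYP-D3(BJ)/def2-SVP in the gas phase, in enthalpy, above the reactant at its lowest located minimum. Free energy comes next, and the harmonic treatment places the step at a barrier of 27.2 kcal/mol at ωB97M-V/def2-TZVP//B3LYP-D3(BJ)/def2-SVP in the gas phase, in free energy (harmonic, 1 atm), above the reactant at its lowest located minimum. A separate treatment of the low modes gives a barrier of 26.6 kcal/mol at ωB97M-V/def2-TZVP//B3LYP-D3(BJ)/def2-SVP in the gas phase, in free energy (low modes after Grimme, 1 atm), above the reactant at its lowest located minimum.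

The standard state of a free energy fixes the reference concentration at which each species is counted, given as a molarity for a dissolved species. On the molar scale, the harmonic treatment gives a barrier of 27.2 kcal/mol at ωB97M-V/def2-TZVP//B3LYP-D3(BJ)/def2-SVP in the gas phase, in free energy (harmonic, 1 M), above the reactant at its lowest located minimum. The low-mode treatment gives a barrier of 26.6 kcal/mol at ωB97M-V/def2-TZVP//B3LYP-D3(BJ)/def2-SVP in the gas phase, in free energy (low modes after Grimme, 1 M), above the reactant at its lowest located minimum.

That closes the kinds of energy. Keep the geometries and turn to the level of theory. Level after level on the same structures (the saddle point and the minima on both sides, from B3LYP-D3(BJ)/def2-SVP), the barrier in electronic energy above the reactant at its lowest located minimum in the gas phase reads 15.0 kcal/mol at B3LYP-D3(BJ)/def2-SVP, 19.0 kcal/mol at B3LYP/6-31G(d), 21.5 kcal/mol at M06-2X/6-31G(d) and 26.3 kcal/mol at ωB97M-V/def2-TZVP. Set against the geometry's own level, from B3LYP-D3(BJ)/def2-SVP to B3LYP/6-31G(d)//B3LYP-D3(BJ)/def2-SVP the barrier, counted from the reactant at its lowest located minimum, rises by 4.0 kcal/mol; both barriers are in electronic energy in the gas phase. In the same comparison, from B3LYP-D3(BJ)/def2-SVP to M06-2X/6-31G(d)//B3LYP-D3(BJ)/def2-SVP the barrier, counted from the reactant at its lowest located minimum, rises by 6.5 kcal/mol; both barriers are in electronic energy in the gas phase.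

Where does the step lead? The path closes with a reaction energy of -22.8 kcal/mol at B3LYP-D3(BJ)/def2-SVP in the gas phase, in electronic energy, between the minima at the two ends of the path. The step ends with a reaction energy of -16.6 kcal/mol at ωB97M-V/def2-TZVP//B3LYP-D3(BJ)/def2-SVP in the gas phase, in electronic energy, between the minima at the two ends of the path.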